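When one group on the benzene ring of `CCc1cccc([C:2]#[N+:9][S-:3])c1` is exchanged, which quantity changes along with the barrier of its cycloaddition to `[CH2:1]=[CH:7]OC`?

The answer starts from what the four members share. Each joins a chain of three atoms, C2, N9 and S3, to the two carbons of a vinyl group, C7 and C1. In `CCc1cccc([C:2]#[N+:9][S-:3])c1` C2 carries the benzene ring and is triply bonded to N9, N9 bears the formal positive charge, and S3 bears the formal negative charge. In `CO[CH:7]=[CH2:1]` C7 carries the methoxy group and C1 is the methylene end. The whole change, written for the ethyl member, is `CCc1cccc([C:2]#[N+:9][S-:3])c1.CO[CH:7]=[CH2:1]>>CCc1cccc([C:2]2=[N:9][S:3][CH2:1][C@@H:7]2OC)c1`. Two bonds form, C2-C7 and S3-C1, and none breaks. C7-C1 drops to a single bond, and C2-N9 is drawn as a triple bond on the one side and as a double bond on the other. The product `CCc1cccc(C2=NSC[C@@H]2OC)c1` holds a new five-membered ring with one nitrogen and one sulfur in it.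

What differs sits outside these atoms. The ethyl member starts from `CCc1cccc([C:2]#[N+:9][S-:3])c1`, the acetyl member from `CC(=O)c1cccc([C:2]#[N+:9][S-:3])c1`, the formyl member from `O=Cc1cccc([C:2]#[N+:9][S-:3])c1` and the methyl member from `Cc1cccc([C:2]#[N+:9][S-:3])c1`. In all four the varied group stands on the benzene ring, and one ring carbon lies between the carbon that bears it and the carbon that bears C2. None of its atoms takes part in a bond that changes. As drawn, the members fall into two pairs. In the ethyl and methyl members the group holds carbon and hydrogen alone. In the acetyl and formyl members it is joined to the ring through a carbon double-bonded to oxygen, and that carbon bears a methyl group in the acetyl member and a hydrogen in the formyl member.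

Three things are open. How high is each barrier? What do the two forming bonds look like at the saddle point? What becomes of the energy of the whole reaction?

The barriers come next, and what follows is electronic energy at ωB97M-V/def2-TZVP on geometries from B3LYP-D3(BJ)/def2-SVP in the gas phase wherever nothing else is named, with each barrier counted from the separated molecules. The first comparison sets one member of each pair side by side: the barrier in electronic energy above the separated molecules at ωB97M-V/def2-TZVP//B3LYP-D3(BJ)/def2-SVP in the gas phase for the acetyl member, 12.3 kcal/mol, is lower than that for the ethyl member, 13.5 kcal/mol. Of the remaining two members, the barrier in electronic energy above the separated molecules at ωB97M-V/def2-TZVP//B3LYP-D3(BJ)/def2-SVP in the gas phase for the methyl member, 13.6 kcal/mol, is higher than that for the formyl member, 12.5 kcal/mol. Across the series the calculation finds a range of 1.3 kcal/mol between the lowest and the highest value of the barrier in electronic energy above the separated molecules at ωB97M-V/def2-TZVP//B3LYP-D3(BJ)/def2-SVP in the gas phase in the series.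

The next question concerns the saddle point: what distances do C2-C7 and S3-C1 span there? The optimised structures have lengths of 2.19 Å for C2-C7 and 2.65 Å for S3-C1 at the transition state of the ethyl member, and lengths of 2.20 Å for C2-C7 and 2.66 Å for S3-C1 at the transition state of the acetyl member. Beside them stand lengths of 2.20 Å for C2-C7 and 2.67 Å for S3-C1 at the transition state of the formyl member, and lengths of 2.19 Å for C2-C7 and 2.65 Å for S3-C1 at the transition state of the methyl member.

A distance is one measure of a forming bond and bond order is another, and by bond order is meant the Wiberg bond order in the IAO basis, at B3LYP-D3(BJ)/def2-SVP. On average the two forming bonds stand at 32% of their change in bond order at the transition state of the ethyl member, and on average the two forming bonds stand at 32% of their change in bond order at the transition state of the acetyl member. For the remaining two, on average the two forming bonds stand at 32% of their change in bond order at the transition state of the formyl member, and on average the two forming bonds stand at 32% of their change in bond order at the transition state of the methyl member. As for the place of the saddle point on the path, the transition state is early in all four members.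

How evenly do the two forming bonds change? The calculation assigns a synchronicity of 0.95 at the transition state of the ethyl member and a synchronicity of 0.95 at the transition state of the acetyl member. The remaining two carry a synchronicity of 0.95 at the transition state of the formyl member and a synchronicity of 0.95 at the transition state of the methyl member.

One quantity remains, the energy of the whole change, in which two separate molecules become one ring compound in every member. In rising order of the reaction energy in electronic energy between the separate, relaxed molecules of the two sides at ωB97M-V/def2-TZVP//B3LYP-D3(BJ)/def2-SVP in the gas phase: the formyl member, -49.0 kcal/mol, and the acetyl member, -48.6 kcal/mol, about the same; the ethyl member, -46.9 kcal/mol, and the methyl member, -46.8 kcal/mol, about the same.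

Does the reaction energy go along with the barrier here?

Among the four members, in every pair that differs in both, the lower barrier in electronic energy above the separated molecules at ωB97M-V/def2-TZVP//B3LYP-D3(BJ)/def2-SVP in the gas phase goes with the lower reaction energy between the separate, relaxed molecules of the two sides.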